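In `c1cncc([C:2](=[O:1])[SiH3:6])c1>>c1cncc([C:2][O:1][SiH3:6])c1` the bond Si6-O1 forms, Si6-C2 breaks, and C2-O1 drops to a single bond. Si6, with its three hydrogens, passes from C2 to O1, the oxygen on that same carbon. C2 ends up bonded to O1 and to the ring alone. The same changes, under the same labels, are drawn in `c1coc([C:2](=[O:1])[SiH3:6])n1>>c1coc([C:2][O:1][SiH3:6])n1`.

What differs between the two reactions? One group: the ring on C2. One member carries 3-pyridyl, the other oxazol-2-yl. The 3-pyridyl ring has six ring atoms, one of them nitrogen, and that nitrogen stands one carbon away from the ring atom that carries the side chain. The oxazol-2-yl ring has five ring atoms, and the ring atom that carries the side chain is a carbon bonded to both the ring oxygen and the ring nitrogen.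

Where does this change sit relative to the reacting atoms? The ring is attached directly to C2, an atom that loses a bond. O1 and Si6, the other two reacting atoms, are each bonded to that atom in the reactant. Does the ring alter the height of the barrier? Does it alter the stretch of the bond on its own carbon, or the charge on the atoms beside it?

The barrier comes up for settling here. Barriers are counted from the reactant at its lowest located minimum; unless something else is named they are given in electronic energy, in the gas phase, at ωB97M-V/def2-TZVP//B3LYP-D3(BJ)/def2-SVP. In the calculation, going from the oxazol-2-yl member to the 3-pyridyl member lowers the barrier in electronic energy above the reactant at its lowest located minimum at ωB97M-V/def2-TZVP//B3LYP-D3(BJ)/def2-SVP in the gas phase by 4.3 kcal/mol, from 33.5 kcal/mol to 29.2 kcal/mol.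

Now the two transition states, one bond at a time. The ring stands on C2. The bond to ask about next is Si6-C2. How long is it in each member? Si6-C2 at the transition state of the 3-pyridyl member, 2.05 Å, is longer than that bond at the transition state of the oxazol-2-yl member, 2.01 Å.

And the bond being made? What distance separates Si6 from O1? The optimised structures have an Si6-O1 distance of 1.86 Å at the transition state of the oxazol-2-yl member and an Si6-O1 distance of 1.83 Å at the transition state of the 3-pyridyl member. As for the position on the path from reactant to product, the transition state is central in both members.

What charges do the reacting atoms carry? Charges are IAO charges and bond orders are Wiberg bond orders in the IAO basis, at B3LYP-D3(BJ)/def2-SVP. The two members are about the same in the charge on Si6 and the charge on C2, all at the transition state. That leaves O1, the atom that receives Si6. The charge on O1 at the transition state of the oxazol-2-yl member, -0.44 e, is more positive than that at the transition state of the 3-pyridyl member, -0.47 e.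

Where does the step end? Both reactions arrive at the product drawn above, with silicon on oxygen. For these two end points, the reaction energy in electronic energy between the separate, relaxed molecules of the two sides at ωB97M-V/def2-TZVP//B3LYP-D3(BJ)/def2-SVP in the gas phase for the 3-pyridyl member, 26.4 kcal/mol, is lower than that for the oxazol-2-yl member, 28.7 kcal/mol.

One question remains: what do the two members show at the level that produced the geometries? The barrier in electronic energy above the reactant at its lowest located minimum at B3LYP-D3(BJ)/def2-SVP in the gas phase for the oxazol-2-yl member, 39.4 kcal/mol, is higher than that for the 3-pyridyl member, 36.0 kcal/mol.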